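How high is the barrier of this step, and what do I allow for on a next step of its class?

Begin with the groups that sit on the reacting atoms in the reaction as drawn: `COC(=O)[C:9](C#N)=[N+:8]=[N-:4].C[C:7]#[C:1]C#N>>COC(=O)[C@@:9]1(C#N)[N:8]=[N:4][C:1](C#N)=[C:7]1C`. The left-hand molecule is a diazo compound, and its carbon C9 bears two groups, a methyl ester group and a cyano group. C9 is doubly bonded to N8, which carries a formal positive charge, and N8 is doubly bonded to the end nitrogen N4, which carries a formal negative charge. The second molecule is an alkyne: C7 and C1 are joined by a triple bond, C7 bears a methyl group and C1 bears a cyano group. Neither carbon of the triple bond carries a hydrogen.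

As drawn, from left to right, this step is a 1,3-dipolar cycloaddition of a diazo compound to an alkyne.

Now take the bonds one at a time. Two bonds form: C9-C7 joins the diazo carbon to the methyl-bearing alkyne carbon, and N4-C1 joins the end nitrogen to the cyano-bearing alkyne carbon. C9-N8 drops to a single bond. C7-C1 goes from a triple bond to a double bond. N8-N4 is drawn as a double bond on both sides of the arrow, and the formal charges on N8 and N4 are gone in the product. What is new in `COC(=O)[C@@:9]1(C#N)[N:8]=[N:4][C:1](C#N)=[C:7]1C` is a five-membered ring of C9, N8, N4, C1 and C7. C9 now has four single bonds, to the ester group, the cyano group, N8 and C7, and it is a stereocentre, drawn as one configuration. C1 keeps its cyano group and C7 its methyl group, now on the ring's carbon-carbon double bond.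

Electronic energies in the gas phase, barriers from the separated molecules; both levels on geometries from B3LYP-D3(BJ)/def2-SVP. This step's barrier is 26.7 kcal/mol at B3LYP/def2-SVP and 18.0 kcal/mol at B3LYP-D3(BJ)/def2-SVP: it moves by -8.7 kcal/mol. The 226 steps of its class computed alike show -7.9 kcal/mol in the median for that change, eight of ten between -9.7 kcal/mol and -6.2 kcal/mol: this step lies inside that span. Add the class's median to a barrier at B3LYP/def2-SVP: in eight of ten or more of these steps the sum lay within 1.8 kcal/mol of the barrier at B3LYP-D3(BJ)/def2-SVP; on a next step of the class allow for as much. This step's own sum, 18.8 kcal/mol, misses its barrier at B3LYP-D3(BJ)/def2-SVP by 0.8 kcal/mol: within the allowance.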